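In the step `COC(=O)[C:2]1=[CH:5][C@@H:1]2C[C@@H](C(=O)C(F)(F)F)[C@H:7]1[O:6][C:4]2=O>>COC(=O)[C:2]1=[CH:7][C@H](C(=O)C(F)(F)F)C[CH:1]=[CH:5]1.O=[C:4]=[O:6]`, which bonds have to be made and which broken, and what stands on each side? As drawn, from left to right, this step is a retro-Diels-Alder loss of carbon dioxide from the bicyclic adduct of a 2-pyrone and an alkene.

C1-C4 and C7-O6 are the two bonds that break, and no bond forms between atoms that are unbonded in the reactant. The reactant, `COC(=O)[C:2]1=[CH:5][C@@H:1]2C[C@@H](C(=O)C(F)(F)F)[C@H:7]1[O:6][C:4]2=O`, is a single bicyclic molecule of eight ring atoms: a six-membered carbocycle spanned by a two-atom bridge of one ring oxygen and one carbonyl carbon. That bridge is O6-C4, held to the carbocycle at C1 by C1-C4 and at C7 by C7-O6. C4 carries the carbonyl oxygen. The product side holds two molecules: `COC(=O)[C:2]1=[CH:7][C@H](C(=O)C(F)(F)F)C[CH:1]=[CH:5]1`, a six-membered carbocycle with two ring double bonds, and carbon dioxide, `O=[C:4]=[O:6]`, which is the former bridge. In carbon dioxide, O6-C4 rises to a double bond. In the carbocycle, C1-C5 rises to a double bond and C2-C7 rises to a double bond, while C5-C2 drops to a single bond and links the two new double bonds. C2 bears the methyl ester group, and C5 bears one hydrogen. C1 and C7 are stereocentres in the reactant, each with one hydrogen, and each is an alkene carbon in the product. The trifluoroacetyl group stands on the ring carbon next to C7, and that carbon is the one stereocentre of the product. The ring carbon next to C1 is a methylene group.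

The geometries, the harmonic frequencies and the energies all come from one level, B3LYP-D3(BJ)/def2-SVP in the gas phase; both reaction energies are taken between the separate, relaxed molecules of the two sides, the reactant side's energy being taken off the product side's; the class is one in which one molecule becomes two; free energies are for ideal gases at 298.15 K, each species at 1 atm. The electronic reaction energy of this step, -3.2 kcal/mol, becomes -18.3 kcal/mol in free energy: the correction amounts to -15.1 kcal/mol. The entropy term alone comes to -12.7 kcal/mol: two molecules move and turn freely where one did, and what was vibration is now free motion; zero-point energy and thermal enthalpy make up the other -2.4 kcal/mol of the correction. Across all classes, over 8,144 computed steps in which one molecule becomes two (none larger than 24 non-hydrogen atoms), the corrections centre on a median of -15.1 kcal/mol, with four in five between -17.1 kcal/mol and -13.3 kcal/mol; without a class to go by, the estimate is the electronic reaction energy less 15.1 kcal/mol, give or take 2.0 kcal/mol. The margin is too narrow for some kinds of splitting, though, which take off about 18 kcal/mol. In this one class 384 steps are counted: median correction -15.2 kcal/mol, four fifths of them between -15.6 kcal/mol and -14.8 kcal/mol; this step's own correction lies inside that range. For a further step of the class: take 15.2 kcal/mol off its electronic reaction energy to obtain the one in free energy; margin 0.4 kcal/mol, that range's farthest reach from its median; both margins are on the correction between the two kinds of energy, neither on the level's own error. On this step the rule by the count of molecules gives -18.3 kcal/mol, which is the computed value to the tenth. Worked with the class's median, -3.2 kcal/mol less 15.2 kcal/mol comes to -18.4 kcal/mol, 0.1 kcal/mol from the computed -18.3 kcal/mol, inside the class's margin of 0.4 kcal/mol; the nearer estimate is the coarser one.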